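How high is the barrier of this step at each level of theory applied to its one saddle point, and by how much does each level differ from the level at which the geometry was found?

In `C[C:1]#[N+:3][O-:6].C/[CH:8]=[N:2]/c1ccc([N+](=O)[O-])cc1>>C[C:1]1=[N:3][O:6][C@H:8](C)[N:2]1c1ccc([N+](=O)[O-])cc1`, C1-N2 and O6-C8 have to be made. C1-N3, triple on one side of the arrow, stands double on the other, and N2-C8 drops to a single bond. C1 carries a methyl group, as does C8, and the nitrophenyl group stands on N2. The product holds a ring of five atoms: C1, N3, O6, C8 and N2. As drawn, from left to right, this step is a 1,3-dipolar cycloaddition of a nitrile oxide to an imine.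

At the saddle point the reacting atoms form a ring of five atoms. That saddle point and the minima on both sides were optimised at B3LYP-D3(BJ)/def2-SVP in the gas phase, and every other level is a single point on those geometries. What barrier does each level give, and which way and by how much does each one shift it?

Energies are given in electronic energy at B3LYP-D3(BJ)/def2-SVP in the gas phase and a barrier is counted from the separated molecules, unless something else is named. The level of the geometry itself gives a barrier of 6.1 kcal/mol in electronic energy above the separated molecules at B3LYP-D3(BJ)/def2-SVP in the gas phase. The first single point returns a barrier of 13.2 kcal/mol in electronic energy above the separated molecules at B3LYP/6-31G(d)//B3LYP-D3(BJ)/def2-SVP in the gas phase. In the same basis set, the next single point returns a barrier of 4.7 kcal/mol in electronic energy above the separated molecules at B3LYP-D3(BJ)/6-31G(d)//B3LYP-D3(BJ)/def2-SVP in the gas phase. The step then comes out with a barrier of 9.3 kcal/mol in electronic energy above the separated molecules at B3LYP-D3(BJ)/def2-TZVP//B3LYP-D3(BJ)/def2-SVP in the gas phase. Two levels remain. One of them yields a barrier of 9.9 kcal/mol in electronic energy above the separated molecules at M06-2X/6-311+G(d,p)//B3LYP-D3(BJ)/def2-SVP in the gas phase. The other yields a barrier of 12.5 kcal/mol in electronic energy above the separated molecules at M06-2X/def2-TZVP//B3LYP-D3(BJ)/def2-SVP in the gas phase.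

Now the reaction energies. The level of the geometry gives a -39.4 kcal/mol reaction energy in electronic energy between the separate, relaxed molecules of the two sides at B3LYP-D3(BJ)/def2-SVP in the gas phase. In the order used for the barriers, the single points give a -33.0 kcal/mol reaction energy in electronic energy between the separate, relaxed molecules of the two sides at B3LYP/6-31G(d)//B3LYP-D3(BJ)/def2-SVP in the gas phase and a -41.0 kcal/mol reaction energy in electronic energy between the separate, relaxed molecules of the two sides at B3LYP-D3(BJ)/6-31G(d)//B3LYP-D3(BJ)/def2-SVP in the gas phase. The next level gives a -34.2 kcal/mol reaction energy in electronic energy between the separate, relaxed molecules of the two sides at B3LYP-D3(BJ)/def2-TZVP//B3LYP-D3(BJ)/def2-SVP in the gas phase. The remaining two give a -42.3 kcal/mol reaction energy in electronic energy between the separate, relaxed molecules of the two sides at M06-2X/6-311+G(d,p)//B3LYP-D3(BJ)/def2-SVP in the gas phase and a -40.8 kcal/mol reaction energy in electronic energy between the separate, relaxed molecules of the two sides at M06-2X/def2-TZVP//B3LYP-D3(BJ)/def2-SVP in the gas phase.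

What separates each level from that of the geometry? Taking the levels in the same order, going from B3LYP-D3(BJ)/def2-SVP to B3LYP/6-31G(d)//B3LYP-D3(BJ)/def2-SVP, in electronic energy in the gas phase, raises the barrier, counted from the separated molecules, by 7.1 kcal/mol. Next, going from B3LYP-D3(BJ)/def2-SVP to B3LYP-D3(BJ)/6-31G(d)//B3LYP-D3(BJ)/def2-SVP, in electronic energy in the gas phase, lowers the barrier, counted from the separated molecules, by 1.4 kcal/mol. In the case that follows, going from B3LYP-D3(BJ)/def2-SVP to B3LYP-D3(BJ)/def2-TZVP//B3LYP-D3(BJ)/def2-SVP, in electronic energy in the gas phase, raises the barrier, counted from the separated molecules, by 3.2 kcal/mol. Turning to the remaining two levels, going from B3LYP-D3(BJ)/def2-SVP to M06-2X/6-311+G(d,p)//B3LYP-D3(BJ)/def2-SVP, in electronic energy in the gas phase, raises the barrier, counted from the separated molecules, by 3.8 kcal/mol, and going from B3LYP-D3(BJ)/def2-SVP to M06-2X/def2-TZVP//B3LYP-D3(BJ)/def2-SVP, in electronic energy in the gas phase, raises the barrier, counted from the separated molecules, by 6.4 kcal/mol.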